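You asked me this: how high is the barrier for `O=C[C:9]#[N+:4][S-:6].O=C(C1CC1)[CH:1]=[CH2:7]>>O=C[C:9]1=[N:4][S:6][CH2:7][C@H:1]1C(=O)C1CC1`, and what does its transition state look like?

The forecaster thought that the formyl group on C9 would make that carbon electrophilic and that the cyclopropyl ketone on C1 would polarise the alkene. The two carbons should then be drawn toward each other. Before we follow that thought, let us read the drawing slowly. C9 carries the formyl group and is joined by a triple bond to N4, which has a positive formal charge and holds S6 with a negative formal charge. C1 carries the cyclopropyl ketone and is joined by a double bond to the methylene carbon C7. Two bonds form, C9-C1 and S6-C7. C9-N4 drops to a double bond, and C1-C7 drops to a single bond. The product on the right holds a five-membered ring.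

As drawn, from left to right, this step is a 1,3-dipolar cycloaddition of a nitrile sulfide to an alkene.

Partner A is `O=C[C:9]#[N+:4][S-:6]`, which bears N4, S6 and C9, and partner B is `[CH2:7]=[CH:1]C(=O)C1CC1`, which bears C1 and C7.

Now let us return to the forecast, taking the barrier as its first question. The forecaster reasoned that the dipole would be reactive and that partner B would bring the barrier down further. It expected the loss of rotational and translational freedom on reaching one tight geometry to be a main part of the climb.

The second question concerns the bonds, so we need one word on terms: by bond order is meant the Wiberg bond order in the IAO basis, by charge the IAO charge, at B3LYP-D3(BJ)/def2-SVP.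

The forecaster argued that the carbon-carbon bond would be the stronger one. It expected C9-C1 to be the more advanced of the two new bonds because both carbons would be polarised toward each other. S6-C7 should stay looser given its long final length and the soft, diffuse orbital of sulfur. The forecaster concluded that both bonds would stand near the middle of their change and that the transition state would be central.

So what does the calculation give? Let us fix the ground first: what follows is free energy (low modes after Grimme, 1 atm) at ωB97M-V/def2-TZVP on geometries from B3LYP-D3(BJ)/def2-SVP in the gas phase wherever nothing else is named, with each barrier counted from the complex of the two partners.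

The barrier in free energy (low modes after Grimme, 1 atm) above the complex of the two partners in the gas phase, always with the saddle point and the minima on both sides as optimised at B3LYP-D3(BJ)/def2-SVP, comes to 10.4 kcal/mol at B3LYP-D3(BJ)/def2-SVP, 13.2 kcal/mol at M06-2X/6-31G(d), 8.8 kcal/mol at PBE0-D3(BJ)/def2-TZVP, 13.5 kcal/mol at ωB97X-D/6-311+G(d,p) and 12.5 kcal/mol at ωB97M-V/def2-TZVP.

The blind forecast of 19.0 kcal/mol for the barrier in free energy (low modes after Grimme, 1 atm) above the complex of the two partners at ωB97M-V/def2-TZVP//B3LYP-D3(BJ)/def2-SVP in the gas phase was 6.5 kcal/mol too high.

Next comes the cost of reaching that geometry. Reshaping partner A takes 13.7 kcal/mol of electronic energy to distort partner A into its transition-state shape at B3LYP-D3(BJ)/def2-SVP in the gas phase.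

Partner B needs 4.6 kcal/mol of electronic energy to distort partner B into its transition-state shape at B3LYP-D3(BJ)/def2-SVP in the gas phase.

The same geometry carries an electronic interaction energy of -19.6 kcal/mol between the two distorted partners at the transition state at B3LYP-D3(BJ)/def2-SVP in the gas phase.

Now look along the whole path. The path has a single stage, and the step comes with a -39.5 kcal/mol reaction energy in free energy (low modes after Grimme, 1 atm) between the minima at the two ends of the path at ωB97M-V/def2-TZVP//B3LYP-D3(BJ)/def2-SVP in the gas phase.

Let us take the two new bonds one at a time. The optimised saddle point has C9-C1 at 2.26 Å at the transition state.

The forecast of 2.25 Å for C9-C1 was 0.01 Å too short, which counts as a hit.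

The second new bond in that structure is S6-C7 at 2.66 Å.

The forecast of 2.55 Å for S6-C7 was 0.11 Å too short, which counts as a hit.

For comparison, the finished ring has C9-C1 at 1.53 Å at the product end of the path and S6-C7 at 1.86 Å.

Lengths are only one measure, so let us turn to bond orders. The saddle point shows C9-C1 with a bond order of 0.26 at the transition state and S6-C7 with a bond order of 0.30.

The two old multiple bonds stand at C9-N4 with a bond order of 2.13 and C1-C7 with a bond order of 1.59.

Expressed as progress, C9-C1 has made 26% of its change in bond order, and S6-C7 has made 31% of its change in bond order.

S6-C7 and C9-C1 are about equally far along at the transition state, with a synchronicity of 0.93 at the transition state.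

On average the two forming bonds stand at 28% of their change in bond order at the transition state.

As for where the saddle point stands along the path, the blind forecast that the transition state would be central does not hold: this is an early transition state.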